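On seeing `C=[C:1]1C[C:4](O)=[C:8](C)[N:3]1C` beside `C=[C:1]1C[C:4]1(O)/[C:8](C)=[N:3]/C`, the forecaster thought of a ring contraction. A five-membered ring holding N3, C1, C4 and C8 gives way to a three-membered ring, and an open chain with a carbon-nitrogen double bond hangs from C4. C1 keeps its exocyclic methylene group throughout. In the labelled drawing, `C=[C:1]1C[C:4](O)=[C:8](C)[N:3]1C>>C=[C:1]1C[C:4]1(O)/[C:8](C)=[N:3]/C`, the N3-C1 bond breaks and the C4-C1 bond forms. The C4-C8 bond drops to a single bond, and the N3-C8 bond rises to a double bond.

What should such a step cost? The forecaster reasoned that the lone pair of the ring nitrogen was spread into both neighbouring double bonds of the starting ring. It reasoned that the product would give up this delocalisation and would put a quaternary carbon into a small ring next to an exocyclic double bond. The hydroxyl group and the methyl groups were expected to offer hardly any help to the migrating carbon. The forecaster concluded that the barrier would lie above that of ordinary pericyclic rearrangements.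

Where should the saddle point lie? The forecaster argued that a product so costly to make would be approached late. It expected both the forming and the breaking bond to be stretched there, and it expected the forming bond to be the shorter of the two.

Now to the geometry that the calculation finds. The reacting atoms C1, N3, C8 and C4 form a ring of four atoms at the transition state. The new bond comes to hand with a C4-C1 distance of 1.99 Å at the transition state, on its way to a C4-C1 distance of 1.47 Å at the product end of the path. For this contact, the blind forecast of 2.05 Å for C4-C1 at the transition state came out 0.06 Å too long, which counts as a hit.

The bond to nitrogen is the next question. It sets out from an N3-C1 distance of 1.39 Å at the reactant end of the path, and the optimised saddle point has an N3-C1 distance of 2.19 Å at the transition state. The forecast of 2.10 Å for N3-C1 came out 0.09 Å too short, which counts as a hit.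

How far have the bonds come in electronic terms? A word on the terms: by bond order is meant the Wiberg bond order in the IAO basis, by charge the IAO charge, at B3LYP-D3(BJ)/def2-SVP. The saddle point shows a bond order of 0.44 for C4-C1 at the transition state and a bond order of 0.35 for N3-C1. The two bonds that only shift their order stand at a bond order of 1.56 for N3-C8 and a bond order of 1.25 for C4-C8. Counted as progress, C4-C1 has made 45% of its change in bond order, while N3-C1 has made 70% of its change in bond order. In addition, on average the two forming and breaking bonds stand at 58% of their change in bond order. On the place of the saddle point along the path, the blind forecast that the transition state would be late does not hold: the saddle point is central.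

How does the charge on nitrogen respond? The computed charges are -0.15 e on N3 at the reactant end of the path and -0.29 e on N3 at the transition state.

The energy remains. The convention comes beforehand: barriers are counted from the minimum at the reactant end of the path; unless something else is named they are given in electronic energy, in the gas phase, at ωB97M-V/def2-TZVP//B3LYP-D3(BJ)/def2-SVP. The two minima are separated by a reaction energy in electronic energy between the minima at the two ends of the path at ωB97M-V/def2-TZVP//B3LYP-D3(BJ)/def2-SVP in the gas phase that comes to 33.9 kcal/mol. The climb to the saddle point comes out as an 84.7 kcal/mol barrier in electronic energy above the minimum at the reactant end of the path at ωB97M-V/def2-TZVP//B3LYP-D3(BJ)/def2-SVP in the gas phase. Against that height, the blind forecast of 47.0 kcal/mol for the barrier in electronic energy above the minimum at the reactant end of the path at ωB97M-V/def2-TZVP//B3LYP-D3(BJ)/def2-SVP in the gas phase came out 37.7 kcal/mol too low.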